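Two bonds have to be made in `C=C/[CH:8]=[N+:3](/C)[O-:4].C/[N:5]=[CH:2]/CC(F)(F)F>>C=C[C@H:8]1[N:3](C)[O:4][N:5](C)[C@H:2]1CC(F)(F)F`: C8-C2 and O4-N5. What has to give way for them? C8-N3 is drawn double in the first partner, and it drops to a single bond. C2-N5 is drawn double in the second partner, and it also drops to a single bond. Count the atoms on both sides and you lose none: both molecules end up in one. What sits where? C8 carries the vinyl group and N3 a methyl group, while N5 carries a methyl group and C2 the trifluoroethyl group. N3 has a formal plus charge and O4 a formal minus charge on the left, and on the right both charges are gone. Follow the bonds round in the product and you walk from C8 to N3, O4, N5, C2 and back to C8, a five-membered ring.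

As drawn, from left to right, this step is a 1,3-dipolar cycloaddition of a nitrone to an imine. This way round is one of two ways in which these two partners could add; calculation alone does not settle which way such partners take in an experiment.

Now to the calculation. The saddle point of this step was optimised at B3LYP-D3(BJ)/def2-SVP, as were the minima on both sides, and at the saddle point the reacting atoms form a ring of five atoms, endo. Two further levels, PBE0-D3(BJ)/def2-SVP and PBE0-D3(BJ)/def2-TZVP, are single points on those structures. What do you want to know? How high is the barrier at the geometry's own level? What does each of the other levels do to that number? And what does the reaction energy come to at each of them?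

A word on the convention: what follows is electronic energy at B3LYP-D3(BJ)/def2-SVP in the gas phase, with each barrier counted from the separated molecules, wherever nothing else is named. Take the shifts one at a time, in the order the names suggest. Begin with the level that has the same basis set: in electronic energy in the gas phase, the change from B3LYP-D3(BJ)/def2-SVP to PBE0-D3(BJ)/def2-SVP//B3LYP-D3(BJ)/def2-SVP lowers the barrier, counted from the separated molecules, by 1.7 kcal/mol. Then comes the level with the other basis set: in electronic energy in the gas phase, the change from B3LYP-D3(BJ)/def2-SVP to PBE0-D3(BJ)/def2-TZVP//B3LYP-D3(BJ)/def2-SVP raises the barrier, counted from the separated molecules, by 3.8 kcal/mol.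

What are the barriers themselves? Keep the same order of levels: one set of structures, the saddle point and the minima on both sides as optimised at B3LYP-D3(BJ)/def2-SVP, gives a barrier in electronic energy above the separated molecules in the gas phase of 25.9 kcal/mol at B3LYP-D3(BJ)/def2-SVP, 24.2 kcal/mol at PBE0-D3(BJ)/def2-SVP and 29.7 kcal/mol at PBE0-D3(BJ)/def2-TZVP.

Now the other end of the path. What separates the two sides of the reaction? The calculation has an 11.1 kcal/mol reaction energy at B3LYP-D3(BJ)/def2-SVP in the gas phase, in electronic energy, between the separate, relaxed molecules of the two sides. Next comes a 4.8 kcal/mol reaction energy at PBE0-D3(BJ)/def2-SVP//B3LYP-D3(BJ)/def2-SVP in the gas phase, in electronic energy, between the separate, relaxed molecules of the two sides. The third entry for you to note is a 10.5 kcal/mol reaction energy at PBE0-D3(BJ)/def2-TZVP//B3LYP-D3(BJ)/def2-SVP in the gas phase, in electronic energy, between the separate, relaxed molecules of the two sides.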